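Look at the two structures on the board, `C=C/[CH:1]=[CH:7]\[CH:2]=[CH:6]/[CH2:4]C(F)(F)F` and `C=C/[CH:1]=[CH:7]\[CH:2]=[CH:6]/[CH2:4]c1ccc(F)cc1`, and ask what sits on the reacting atoms. Each chain has a vinyl group on C1, and C1 is joined through C7, C2 and C6 to the saturated carbon C4. C4 is where the two molecules differ: it carries a trifluoromethyl group in one member and a 4-fluorophenyl group in the other. The change therefore sits directly on an atom that loses a bond. Which bonds must change? H4 leaves C4 and arrives at C1: H4-C4 breaks and H4-C1 forms. Along the chain, C4-C6 rises to a double bond and C2-C7 rises to a double bond; C6-C2 drops to a single bond and C7-C1 drops to a single bond.

What would you predict from this alone? The forecaster pictured the hydrogen shared between C1 and C4 at the transition state. It reasoned that a group on C4 able to delocalize the developing electron density should stabilize that point. The forecaster expected the aryl ring to do this well as C4 flattens. A fluorine at the far position of the ring would change little in this picture. The trifluoromethyl group should offer no conjugation to C4, and it would also destabilize the trigonal centre. The forecaster concluded that the 4-fluorophenyl member would have the lower barrier, and it guessed a definite size for the gap.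

The level is ωB97M-V/def2-TZVP//B3LYP-D3(BJ)/def2-SVP in the gas phase and the energies are given in electronic energy, unless something else is named; a barrier is counted from the reactant at its lowest located minimum. The blind forecast that the 4-fluorophenyl member would have the lower barrier holds: the barrier in electronic energy above the reactant at its lowest located minimum at ωB97M-V/def2-TZVP//B3LYP-D3(BJ)/def2-SVP in the gas phase for the 4-fluorophenyl member, 39.0 kcal/mol, is lower than that for the trifluoromethyl member, 42.6 kcal/mol. As for the size of the gap, the blind forecast of 3.0 kcal/mol for the gap by which the 4-fluorophenyl member would lie below the other, both barriers taken in electronic energy above the reactant at its lowest located minimum at ωB97M-V/def2-TZVP//B3LYP-D3(BJ)/def2-SVP in the gas phase, came out 0.6 kcal/mol too small, which counts as a hit. What does the one change do to the barrier, then? The barrier in electronic energy above the reactant at its lowest located minimum at ωB97M-V/def2-TZVP//B3LYP-D3(BJ)/def2-SVP in the gas phase of the trifluoromethyl member lies 3.6 kcal/mol above that of the 4-fluorophenyl member.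

Now look inside the two transition states. Charges are IAO charges and bond orders are Wiberg bond orders in the IAO basis, at B3LYP-D3(BJ)/def2-SVP. The group stands on C4. The bonds to ask about are H4-C4 and H4-C1. At the transition state of the trifluoromethyl member, H4-C4 and H4-C1 are about equally far along. Where on the path do the two saddle points stand? The transition state is central in both members. Set the members side by side at H4 and C1, and the two members are about the same in the mean share of their change in bond order that the two forming and breaking bonds have made, the charge on H4, the charge on C1 and the synchronicity, all at the transition state. What of C4 itself, the atom that carries the group? The charge on C4 at the transition state of the trifluoromethyl member, -0.26 e, is more negative than that at the transition state of the 4-fluorophenyl member, -0.20 e. Where does each step end? The reaction energy in electronic energy between the separate, relaxed molecules of the two sides at ωB97M-V/def2-TZVP//B3LYP-D3(BJ)/def2-SVP in the gas phase for the 4-fluorophenyl member, 0.5 kcal/mol, is lower than that for the trifluoromethyl member, 5.5 kcal/mol. Finally, turn back to the barriers: the barrier in electronic energy above the reactant at its lowest located minimum at B3LYP-D3(BJ)/def2-SVP in the gas phase for the 4-fluorophenyl member, 35.9 kcal/mol, is lower than that for the trifluoromethyl member, 40.3 kcal/mol.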